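One bond has to be broken in `C[C:8]1=[C:2](C)[C@H:6](OC(F)(F)F)[C:4]1=O>>C[C:8](/[C:2](C)=[CH:6]\OC(F)(F)F)=[C:4]=O`, and that is C4-C6; no bond has to be made between atoms that stand apart in the reactant. What has to be made is bond order along the chain that remains. C4-C8 rises to a double bond and C2-C6 rises to a double bond, and C8-C2 drops to a single bond.

The reactant is a four-membered ring of carbon atoms, a cyclobutenone. Going round it, C8 is joined to C2 by the double bond, C2 to C6 and C6 to C4 by single bonds, and C4 closes the ring to C8 by a single bond. C8 and C2 each carry a methyl group, C4 carries the carbonyl oxygen, and C6 carries one hydrogen and the trifluoromethoxy group. C6 is the stereocentre of the reactant, and the product as drawn has none.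

With C4-C6 broken, the four carbons form an open chain, running C4, C8, C2, C6. C4 ends with two double bonds, one to C8 and one to its oxygen, so the product is a ketene. C6 ends with the same hydrogen and the same trifluoromethoxy group, now on a double bond to C2. Across that double bond the product is drawn with the oxygen of the group on the same side as C8. The electron bookkeeping involves two pairs: the pair of C4-C6 and one of the two pairs between C8 and C2, and they end up in C4-C8 and C2-C6. No atom bears a formal charge on either side, and one molecule gives one molecule. The methyl groups stay on C8 and C2, and the carbonyl carbon-oxygen bond is drawn double on both sides.

How high is the saddle point between these two structures?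

Energies are electronic, at B3LYP-D3(BJ)/def2-SVP; the barrier is counted from the minimum at the reactant end of the path; each number in a solvent rests on single points at the gas-phase geometries and is set against the gas phase; 0.5 kcal/mol or less counts as about the same.

The calculation gives this ring opening a barrier of 35.1 kcal/mol in the gas phase.

With the conductor-like model, acetonitrile raises the barrier by 1.5 kcal/mol; toluene raises it by 0.8 kcal/mol.

With SMD, acetonitrile raises the barrier by 2.1 kcal/mol; toluene raises it by 1.6 kcal/mol.

For toluene SMD leaves the barrier 0.8 kcal/mol above the conductor-like model's, the larger of the two gaps between the models.

By charge is meant the IAO charge.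

The labelled atoms are the carbons of the reactant's ring, with C2 and C8 the two that carry methyl groups, C4 the carbonyl carbon and C6 the carbon with the trifluoromethoxy group; at them C4-C6 breaks, C4-C8 and C2-C6 rise to double bonds, and C8-C2 drops to a single bond.

Signs aside, the labelled atoms bear 0.21 e more charge at the transition state than at the reactant end of the path.

Take 100 steps computed alike whose labelled atoms bear over 0.10 e more charge, signs aside, at the transition state: acetonitrile in the conductor-like model lowers the barrier in 64 of them, leaves it about the same in 20 and raises it in 16; this step is among the 16 with the higher barrier; in SMD acetonitrile raises this step's barrier.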